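For the step `C[N+:3](=[CH2:5])[N-:2]C(=O)C(F)(F)F.CO[C:7]#[C:4]C>>CO[C:7]1=[C:4](C)[CH2:5][N:3](C)[N:2]1C(=O)C(F)(F)F`, how high is the barrier, how long are the two forming bonds at the transition state, and where on the path does that transition state stand?

The forecaster could see the structures, the bonds that change, the level and the medium, and it could see no number of the calculation. As drawn, from left to right, this step is a 1,3-dipolar cycloaddition of an azomethine imine to an alkyne. Partner A is `[CH2:5]=[N+:3](C)[N-:2]C(=O)C(F)(F)F`, which bears N2, N3 and C5, and partner B is `C[C:4]#[C:7]OC`, which bears C4 and C7.

In partner A the methylene carbon C5 is joined by a double bond to N3, which carries a methyl group and a formal positive charge. N2 carries the formal negative charge and a trifluoroacetyl group. In partner B a triple bond joins C7, which bears a methoxy group, to C4, which bears a methyl group. As drawn, C5-C4 and N2-C7 form. C5-N3 drops to a single bond, and C4-C7 is drawn as a double bond in the product. The product holds a five-membered ring.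

The forecaster reasoned that the methoxy group would push electron density onto C4. It concluded that C4 would be the nucleophilic end of partner B and C7 the electrophilic one. In the forecaster's view C5 would be the electrophilic end of partner A and N2 the nucleophilic one. The forecaster argued that the trifluoroacetyl group would blunt the nucleophilicity of N2. It expected C5-C4 to be the shorter of the two forming bonds at the transition state. The forecaster thought that the trifluoroacetyl group would lower the highest occupied orbital of partner A and that the methoxy group would raise that of partner B. It guessed a value for the barrier from that match of orbitals. The forecaster concluded that its two lengths would place the transition state in a central position.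

Turning to the calculation, unless something else is named, barriers are counted from the complex of the two partners and given in electronic energy with zero-point energy, in the gas phase, at ωB97M-V/def2-TZVP//B3LYP-D3(BJ)/def2-SVP. The height comes first. One set of structures, the saddle point and the minima on both sides as optimised at B3LYP-D3(BJ)/def2-SVP, gives a barrier in electronic energy with zero-point energy above the complex of the two partners in the gas phase of 12.2 kcal/mol at B3LYP-D3(BJ)/def2-SVP, 13.2 kcal/mol at B3LYP/6-31G(d), 11.8 kcal/mol at PBE0-D3(BJ)/def2-TZVP, 14.7 kcal/mol at ωB97X-D/6-311+G(d,p) and 15.9 kcal/mol at ωB97M-V/def2-TZVP. The blind forecast of 14.0 kcal/mol for the barrier in electronic energy with zero-point energy above the complex of the two partners at ωB97M-V/def2-TZVP//B3LYP-D3(BJ)/def2-SVP in the gas phase was 1.9 kcal/mol too low, which counts as a hit. For the step as a whole the calculation yields a -51.6 kcal/mol reaction energy between the minima at the two ends of the path, in electronic energy with zero-point energy at ωB97M-V/def2-TZVP//B3LYP-D3(BJ)/def2-SVP in the gas phase.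

Reaching the saddle point asks something of both partners, and the electronic distortion energy of partner A at B3LYP-D3(BJ)/def2-SVP in the gas phase, 14.9 kcal/mol, is larger than that of partner B, 10.9 kcal/mol. The two partners meet there with an electronic interaction energy of -23.9 kcal/mol between the two distorted partners at the transition state at B3LYP-D3(BJ)/def2-SVP in the gas phase. On the orbital side, the gap from the HOMO of partner B to the LUMO of partner A at B3LYP-D3(BJ)/def2-SVP, 3.9 eV, is smaller than the gap from the HOMO of partner A to the LUMO of partner B at B3LYP-D3(BJ)/def2-SVP, 8.4 eV.

Now the geometry of the saddle point. The optimised structure has a C5-C4 distance of 2.02 Å at the transition state, and the closed ring has a C5-C4 distance of 1.51 Å at the product end of the path. The blind forecast of 2.15 Å for C5-C4 at the transition state was 0.13 Å too long, which counts as a hit. The other new bond shows an N2-C7 distance of 2.83 Å, and the closed ring has an N2-C7 distance of 1.43 Å at the product end of the path. The blind forecast of 2.35 Å for N2-C7 at the transition state was 0.48 Å too short.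

What remains is the position of the saddle point on the path. Bond orders are Wiberg bond orders in the IAO basis and charges are IAO charges, at B3LYP-D3(BJ)/def2-SVP. Between the partners, partner A has taken up 0.20 e of charge at the transition state, and partner B has given up 0.20 e of charge at the transition state. The two drawn multiple bonds stand at a C5-N3 bond order of 1.37 at the transition state and a C4-C7 bond order of 2.28. The two new bonds show a C5-C4 bond order of 0.42 and an N2-C7 bond order of 0.10. C5-C4 stands at 41% of its change in bond order, and N2-C7 stands at 10% of its change in bond order. On average the two forming bonds stand at 26% of their change in bond order. The blind forecast that the transition state would be central does not hold: the saddle point is early.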